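`CCC[C:1]#[N+:5][S-:8].CS[CH:7]=[CH2:2]`

A propyl chain sits on C1 of `CCC[C:1]#[N+:5][S-:8]`. C1 is joined to N5 and N5 to S8, the terminal sulfur that carries the formal negative charge, while N5 carries the formal positive one. A methylthio group sits on C7 of `CS[CH:7]=[CH2:2]`, and its neighbour C2 is a methylene end with only hydrogens on it. The step as drawn is `CCC[C:1]#[N+:5][S-:8].CS[CH:7]=[CH2:2]>>CCC[C:1]1=[N:5][S:8][C@H:7](SC)[CH2:2]1`.

The step drawn here, read from left to right, is a 1,3-dipolar cycloaddition of a nitrile sulfide to an alkene.

Which bonds must change? C1 and S8 are the two ends of the chain C1, N5, S8, and C2 and C7 are the two ends of the carbon-carbon double bond. C1-C2 forms and S8-C7 forms, so a five-membered ring closes through C1, N5, S8, C7 and C2. C2-C7 drops to a single bond. C1-N5, drawn triple on the left, stands double in the ring. The methylthio group stays on C7, now next to S8, and the propyl chain stays on C1.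

The saddle point of this step and the minima on both sides were optimised at B3LYP-D3(BJ)/def2-SVP, and every other level is a single point on those structures. Two things are open: how high the barrier is at each level, and how far the levels differ from one another.

How high is the saddle point at the level of the geometry? What follows is electronic energy at B3LYP-D3(BJ)/def2-SVP in the gas phase wherever nothing else is named, with each barrier counted from the separated molecules. The calculation finds a barrier of 0.4 kcal/mol in electronic energy above the separated molecules at B3LYP-D3(BJ)/def2-SVP in the gas phase.

What changes when the count starts from the complex of the two partners? The step then shows a barrier of 11.6 kcal/mol in electronic energy above the complex of the two partners at B3LYP-D3(BJ)/def2-SVP in the gas phase. Counted from the complex of the two partners the barrier in electronic energy at B3LYP-D3(BJ)/def2-SVP in the gas phase is 11.2 kcal/mol higher than counted from the separated molecules. Keep basis-set superposition in mind: with a double-zeta basis, partners that sit close use each other's basis functions, so the complex and the saddle point both come out a few kcal/mol too low relative to the separated molecules.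

What do the two single points give for this saddle point? The first brings a barrier of 6.6 kcal/mol in electronic energy above the separated molecules at M06-2X/6-311+G(d,p)//B3LYP-D3(BJ)/def2-SVP in the gas phase. The second brings a barrier of 7.3 kcal/mol in electronic energy above the separated molecules at ωB97X-D/6-311+G(d,p)//B3LYP-D3(BJ)/def2-SVP in the gas phase.

And what of the finished ring against the two starting molecules? The level of the geometry assigns the step a -45.5 kcal/mol reaction energy in electronic energy between the separate, relaxed molecules of the two sides at B3LYP-D3(BJ)/def2-SVP in the gas phase. The first single point assigns it a -47.8 kcal/mol reaction energy in electronic energy between the separate, relaxed molecules of the two sides at M06-2X/6-311+G(d,p)//B3LYP-D3(BJ)/def2-SVP in the gas phase. The second assigns it a -49.0 kcal/mol reaction energy in electronic energy between the separate, relaxed molecules of the two sides at ωB97X-D/6-311+G(d,p)//B3LYP-D3(BJ)/def2-SVP in the gas phase.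

How far does each single point stand from the level of the geometry in the barrier? Taking the same order, in electronic energy in the gas phase, the change from B3LYP-D3(BJ)/def2-SVP to M06-2X/6-311+G(d,p)//B3LYP-D3(BJ)/def2-SVP raises the barrier, counted from the separated molecules, by 6.2 kcal/mol. For the second single point, in electronic energy in the gas phase, the change from B3LYP-D3(BJ)/def2-SVP to ωB97X-D/6-311+G(d,p)//B3LYP-D3(BJ)/def2-SVP raises the barrier, counted from the separated molecules, by 6.9 kcal/mol.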